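In `c1coc([CH2:7]/[CH:5]=[CH:4]\[CH:10]=[CH:11]/[CH:8]=[CH2:3])n1>>c1coc(/[CH:7]=[CH:5]/[CH:4]=[CH:10]\[CH:11]=[CH:8]/[CH3:3])n1`, C7 carries an oxazole ring, joined through the ring carbon that stands between the ring oxygen and the ring nitrogen, and it also carries C5, the carbon at which an open chain of six carbons begins. C7 bears two hydrogens as well, one of which is H7. The chain holds three double bonds, C5-C4, C10-C11 and C8-C3, linked by the single bonds C4-C10 and C11-C8. C3 is the terminal methylene carbon of that chain, with two hydrogens, while C5, C4, C10, C11 and C8 each bear one hydrogen and no other group. As drawn, from left to right, this step is a [1,7]-sigmatropic hydrogen shift. H7 is the atom that moves: the H7-C7 bond breaks and the H7-C3 bond forms. These two reacting carbons are the ends of a run of seven carbons, C7, C5, C4, C10, C11, C8 and C3. Of the two, C7 holds the ring, and C3 holds only hydrogens and C8. Along the run, C7-C5, C4-C10 and C11-C8 each rise to a double bond, whereas C5-C4, C10-C11 and C8-C3 each drop to a single bond. None of the bonds of the oxazole ring changes, and the bond from the ring to C7 is drawn single on both sides. In the product, C3 is a methyl carbon bearing the former H7, and C7 bears one hydrogen, with its new double bond to C5 standing directly on the ring. Both barriers are electronic energies in the gas phase, counted from the reactant at its lowest located minimum, on geometries from B3LYP-D3(BJ)/def2-SVP. This step's barrier is 19.2 kcal/mol at B3LYP/def2-SVP and 17.1 kcal/mol at B3LYP-D3(BJ)/def2-SVP: it moves by -2.1 kcal/mol. Of its class 210 steps are computed alike: for them that move has a median of -2.5 kcal/mol, and eight of ten lie between -4.8 kcal/mol and -1.0 kcal/mol: this step lies inside that span. For a next step of this class computed alike: add the class's median to the barrier at B3LYP/def2-SVP and allow for 2.3 kcal/mol: in eight of ten or more of these steps the sum lay that near the barrier at B3LYP-D3(BJ)/def2-SVP. For this step too the sum came within the allowance: 16.7 kcal/mol, 0.4 kcal/mol from its barrier at B3LYP-D3(BJ)/def2-SVP; with nothing added the two barriers lie 2.1 kcal/mol apart; this step is one of the 210 steps counted. With the geometries unchanged, a better level, ωB97M-V/def2-TZVP, gives this step a barrier of 24.4 kcal/mol.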